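The reaction `CCOC(=O)[C:1]#[N+:6][S-:8].CC(C)(C)[C:3]#[CH:7]>>CCOC(=O)[c:1]1[n:6][s:8][c:3](C(C)(C)C)[cH:7]1` asks for two new bonds, C1-C7 and S8-C3, and for a reduction of order in two existing ones, C1-N6 and C7-C3; in this list of changes no bond breaks outright. Take the left side. The reactant `CCOC(=O)[C:1]#[N+:6][S-:8]` is a nitrile sulfide, a chain of three atoms, C1, N6 and S8. C1-N6 is drawn as a triple bond, N6 carries a formal positive charge, and S8, at the end of the chain, carries a formal negative one. C1 bears the ethyl ester group through its carbonyl carbon. The partner `[CH:7]#[C:3]C(C)(C)C` is a terminal alkyne: C7-C3 is drawn as a triple bond, C7 bears one hydrogen and C3 bears the tert-butyl group. Each partner thus brings two ends to the encounter, C1 and S8 on the one, C7 and C3 on the other. The pairing as drawn joins C1 to C7 and S8 to C3, so the carbon with the hydrogen meets the ester-bearing carbon, and the carbon with the tert-butyl group meets the sulfur.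

The product `CCOC(=O)c1cc(C(C)(C)C)sn1` is an isothiazole, a five-membered ring built from three atoms of the one reactant and two of the other: three carbons, one nitrogen and one sulfur. Going around the ring from the ester-bearing carbon, the sequence runs through nitrogen, sulfur, the carbon with the tert-butyl group and the carbon with the hydrogen, which closes back onto the starting carbon. The drawn product carries no formal charges. Every atom of the two reactants is found in the product, with no fragment leaving. How high is the saddle point that lies between the complex of the two partners and the product?

Each number in a solvent rests on single points at the gas-phase geometries, in electronic energy at B3LYP-D3(BJ)/def2-SVP, and is set against the gas phase; the barrier is counted from the complex of the two partners; up to 0.5 kcal/mol counts as about the same. For this step the calculation finds a barrier of 9.1 kcal/mol in the gas phase. Throughout the step C1 keeps its ester group and C3 its tert-butyl group. In the conductor-like model acetonitrile raises the barrier by 0.7 kcal/mol and toluene raises it by 0.4 kcal/mol: the second counts as about the same as in the gas phase. In SMD acetonitrile raises the barrier by 1.1 kcal/mol and toluene raises it by 0.8 kcal/mol. For each solvent the two continuum models, the conductor-like one and SMD, give barriers within 0.5 kcal/mol of each other. The charges are IAO charges. The labelled atoms are, as drawn, C1, N6 and S8 of the nitrile sulfide and C3 and C7 of the alkyne, and the bonds that change at them are C1-C7 and S8-C3, which form, and C1-N6 and C7-C3, whose order goes down. Signs aside, the labelled atoms bear about as much charge at the transition state as at the reactant end of the path. Of every 100 steps computed alike whose labelled atoms bear about as much charge, signs aside, at the transition state, acetonitrile in the conductor-like model lowers the barrier in 48, leaves it about the same in 35 and raises it in 17: this step is one of the 17 with the higher barrier; in SMD acetonitrile raises this step's barrier.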